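`O=[C:8]1[CH2:5][C@:7](c2ccccc2)(c2ccccc2F)[O:9]1>>O=[C:8]=[O:9].Fc1ccccc1[C:7](c1ccccc1)=[CH2:5]`

`N#CC[C@:7]1(c2ccccc2)[CH2:5][C:8](=O)[O:9]1>>N#CC[C:7](c1ccccc1)=[CH2:5].O=[C:8]=[O:9]`

Each of the two reactions drawn here, read from left to right, is a loss of carbon dioxide from a beta-lactone ([2+2] cycloreversion to an alkene).

What stays the same in both reactions is the ring and the way it comes apart. Each reactant holds a four-membered ring of three carbons and one oxygen, a cyclic ester with its carbonyl oxygen outside the ring, and each has a phenyl group on the quaternary ring carbon. In the labels of the drawings, the ring runs from the methylene carbon C5 to the quaternary carbon C7, from C7 to the ring oxygen O9, from O9 to the carbonyl carbon C8, and from C8 back to C5. Two bonds of the ring break, C5-C8 and C7-O9. The two ring bonds that remain each rise to a double bond: C5-C7 and O9-C8.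

The one group that is changed stands on C7, an atom that gives up its bond to O9. In the 2-fluorophenyl member, C7 bears a benzene ring with a fluorine on the carbon next to the point of attachment. In the cyanomethyl member, C7 bears a methylene carbon that carries a cyano group. Both reactions release carbon dioxide, made up of C8, O9 and the carbonyl oxygen. The second product is an alkene with a terminal methylene C5 double-bonded to C7, which keeps its phenyl group and the varied group: the 2-fluorophenyl group in one member, the cyanomethyl group in the other.

For either member a barrier is the height above the reactant at its lowest located minimum; two barriers that lie 1.0 kcal/mol or less apart count as too close to call; the geometries come from B3LYP-D3(BJ)/def2-SVP for both levels; every barrier below is an electronic energy in the gas phase.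

At B3LYP-D3(BJ)/def2-SVP, the 2-fluorophenyl member has a barrier of 29.7 kcal/mol and the cyanomethyl member one of 33.1 kcal/mol, a gap of 3.4 kcal/mol with the 2-fluorophenyl member as the lower.

The 2-fluorophenyl member comes to a barrier of 25.3 kcal/mol at B3LYP-D3(BJ)/def2-TZVP, the cyanomethyl member to one of 29.5 kcal/mol; between the two lies a gap of 4.2 kcal/mol, the 2-fluorophenyl member being the lower.

From B3LYP-D3(BJ)/def2-SVP to B3LYP-D3(BJ)/def2-TZVP the 2-fluorophenyl member's barrier moves by -4.4 kcal/mol and the cyanomethyl member's by -3.6 kcal/mol; the gap between the two, counted as the cyanomethyl member's barrier less the 2-fluorophenyl member's, changes from +3.4 kcal/mol to +4.2 kcal/mol, by 0.8 kcal/mol.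

Over 196 counted pairs, made of 106 reactions of this class, the same change of level moves a barrier by 3.4 kcal/mol in the median and a pair's gap by 0.5 kcal/mol, sizes without sign; eight of ten gaps move by 1.0 kcal/mol or less; of the 151 pairs whose gap is called at B3LYP-D3(BJ)/def2-SVP, the order at B3LYP-D3(BJ)/def2-TZVP is the same in 140, the reverse in none and too close to call in 11; the count takes in this pair too.

If a further pair of this class is in question, the gap at B3LYP-D3(BJ)/def2-TZVP is estimated as the gap at B3LYP-D3(BJ)/def2-SVP, plus or minus 1.0 kcal/mol in eight cases of ten; the barriers themselves move at least twice as far: 3.4 kcal/mol in the median against 0.5 kcal/mol; the 1.0 kcal/mol comes from the spread of the gaps' moves and says nothing of the error of either level.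

This pair's gap moves by 0.8 kcal/mol, within the allowance of 1.0 kcal/mol; the pair's order holds: the 2-fluorophenyl member has the lower barrier at B3LYP-D3(BJ)/def2-SVP and at B3LYP-D3(BJ)/def2-TZVP.

How often such an estimate holds was counted on some computed cases of the class; for further cases it may hold less often.

Outside that comparison, on the same geometries, the more reliable ωB97M-V/def2-TZVP gives barriers of 36.8 kcal/mol for the 2-fluorophenyl member and 40.3 kcal/mol for the cyanomethyl member.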